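`C/[N:3]=[C:9](\c1ccc(C#N)cc1)[O:4][c:7]1ccccc1>>C[N:3]([C:9](c1ccc(C#N)cc1)=[O:4])[c:7]1ccccc1`

`C/[N:3]=[C:9](\CC#N)[O:4][c:7]1ccccc1>>C[N:3]([C:9](CC#N)=[O:4])[c:7]1ccccc1`

Each of the two reactions drawn here, read from left to right, is a Chapman rearrangement.

The single change between the two structures is the group on C9: a 4-cyanophenyl ring in the 4-cyanophenyl member, a cyanomethyl group in the cyanomethyl member. The remaining atoms are drawn alike in both reactants. Each reactant is a phenyl imidate. C9 is double-bonded to N3, which carries a methyl group, and single-bonded to O4, which carries a phenyl ring through its ring carbon C7. In both reactions this phenyl ring ends up on nitrogen: the bond C7-N3 forms and the bond C7-O4 breaks. In the same step, O4-C9 rises to a double bond and C9-N3 drops to a single bond. C9 has the same three neighbours in reactant and product. The varied group stands on this atom, next to O4 and N3, the two atoms between which C7 changes place. In the 4-cyanophenyl member, the cyano group sits para to the ring carbon bonded to C9; in the cyanomethyl member, a methylene carbon links the cyano group to C9. Each product is a tertiary amide: C9 is the carbonyl carbon, with O4 as its oxygen, and N3 carries the methyl group, the phenyl ring and C9. The 4-cyanophenyl member gives a benzamide, and the cyanomethyl member gives a cyanoacetamide.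

Which barrier is the lower is said only for gaps over 1.0 kcal/mol; each structure is the one optimised in the gas phase, with the solvent model added by a single-point calculation; for either member a barrier is the height above the reactant at its lowest located minimum; electronic energy and the level B3LYP-D3(BJ)/def2-SVP apply to every barrier here.

In the gas phase, the 4-cyanophenyl member has a barrier of 40.5 kcal/mol and the cyanomethyl member one of 42.5 kcal/mol; the gap is 2.0 kcal/mol, and the lower barrier is the 4-cyanophenyl member's.

In a conductor-like polarizable continuum model of acetonitrile one finds a barrier of 39.1 kcal/mol for the 4-cyanophenyl member and of 41.5 kcal/mol for the cyanomethyl member: the two lie 2.4 kcal/mol apart, and the 4-cyanophenyl member has the lower barrier.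

Set against the gas phase, the conductor-like model of acetonitrile moves the 4-cyanophenyl member's barrier by -1.4 kcal/mol and the cyanomethyl member's by -1.0 kcal/mol; the cyanomethyl member's barrier less the 4-cyanophenyl member's makes a gap of +2.0 kcal/mol before the change and of +2.4 kcal/mol after, a move of 0.4 kcal/mol.

For the 178 pairs counted in this class, which 132 reactions make up, barriers move by 2.1 kcal/mol in the median, gaps by 0.7 kcal/mol, each taken without its sign; in eight of ten pairs the gap moves by 1.6 kcal/mol at most; where the gap is called in the gas phase, in 99 pairs, the order holds in the conductor-like model of acetonitrile in 77, turns in none and is too close to call in 22; this pair is among those counted.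

With a further pair of the class in view, the estimate of the gap in the conductor-like model of acetonitrile is the gap in the gas phase, to within 1.6 kcal/mol in eight cases of ten; the barriers themselves move at least twice as far: 2.1 kcal/mol in the median against 0.7 kcal/mol; these numbers are on the change of medium alone, not on how true the continuum model is.

With 0.4 kcal/mol, the move of this pair's gap lies within the allowance of 1.6 kcal/mol; and the order stands: the lower barrier is the 4-cyanophenyl member's in the gas phase and in the conductor-like model of acetonitrile.

How often such an estimate holds was counted on some computed cases of the class; for further cases it may hold less often.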